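Between which labelled atoms do bonds have to be made and broken in `C[C:1](=[CH2:6])[CH-:4][N+:7](c1ccoc1)=[CH2:5]>>C[C:1]1=[CH:4][N:7](c2ccoc2)[CH2:5][CH2:6]1`?

As drawn, from left to right, this step is a 1,5-electrocyclisation of a C-vinyl azomethine ylide.

What has to be made? One new bond, C5-C6, forms between two methylene ends. In the reactant, C5 is the carbon drawn double to N7, and C6 is the carbon drawn double to C1.

What has to be broken? No bond breaks outright; the remaining changes are changes of bond order. N7-C5 drops to a single bond, and C1-C6 drops to a single bond. C4-C1 rises to a double bond.

What becomes of the formal charges? The reactant carries a negative charge on C4 and a positive charge on N7, and the product is drawn with no formal charge.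

What does the product contain? It has a five-membered ring of C1, C4, N7, C5 and C6.

What sits at the reacting atoms? C1 bears a methyl group. N7 bears a furan ring, bound through a carbon beta to the ring oxygen. C4 bears one hydrogen.

The structures are the gas-phase ones throughout, and a solvent model is laid on them in single-point calculations; the level is B3LYP-D3(BJ)/def2-SVP throughout, and the kind of energy is electronic; every barrier is taken from the reactant at its lowest located minimum.

For this step a barrier of 7.8 kcal/mol in a conductor-like polarizable continuum model of acetonitrile stands beside one of 7.2 kcal/mol in the SMD (solvation model based on density) continuum model of acetonitrile, and the shift is -0.6 kcal/mol.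

Across the 169 steps counted in this class, the median shift of the barrier is -0.5 kcal/mol; eight of ten lie between -0.6 kcal/mol and -0.3 kcal/mol; this step is one of the counted; it lies at the lower edge of that span.

With a further step of the class in view, to get the barrier in the SMD model of acetonitrile, take 0.5 kcal/mol off the one in the conductor-like model of acetonitrile, the margin being 0.2 kcal/mol, the farthest that the span runs from its median; the margin speaks of the shift alone and leaves open whether either model is right.

For the step at hand, 7.8 kcal/mol less 0.5 kcal/mol gives 7.3 kcal/mol; computed in the SMD model of acetonitrile, the barrier is 7.2 kcal/mol, and that leaves 0.1 kcal/mol, inside the margin; with nothing taken off the gap would be 0.6 kcal/mol.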